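In `[H]/N=[C:3](\N)[C:7](=C)/[N:9]=[N:4]\[H]>>[H]/N=[C:3](N)/[N+:9](=[N:4]/[H])[C-:7]=C`, the bond to be made is C3-N9 and the bond to be broken is C3-C7. A carbon-nitrogen bond forms and a carbon-carbon bond breaks: this pattern the step shares with the other members of its class, steps that start from one molecule, all from two public data sets, all recomputed at one level. Of a structure only the changing bonds, and which of them have an atom in common, decide on membership; 10 non-hydrogen atoms is the largest member's size. The reactant is an open chain with three carbon and four nitrogen atoms, and it carries no formal charge. C3 is the carbon of an amidine unit: it bears an amino group and a double bond to an imine nitrogen with one hydrogen, and its remaining bond goes to C7. C7 has a double bond to a terminal methylene group and a single bond to N9, and it carries no hydrogen. N9 has a double bond to N4, and N4 carries one hydrogen, giving a diazene unit attached through N9. C3 and N9 are both neighbours of C7, and the step exchanges C7 for N9 as the partner of C3. In the product, the new C3-N9 bond joins the amidine carbon to N9, which now has three heavy-atom neighbours and bears a formal positive charge. With C3-C7 lost, C7 bears a formal negative charge beside its double bond to the methylene group. Measured from the minimum at the reactant end of the path, the two barriers share one level, B3LYP-D3(BJ)/def2-SVP, which also gave geometries and harmonic frequencies; the gas counts as ideal, 1 atm, 298.15 K; in this class one molecule passes through the saddle point. Zero-point energy, thermal enthalpy and entropy all change on the way up; the first two changes, and minus the temperature times the third, make the electronic barrier a free energy of activation. A correction of -3.4 kcal/mol leads from this step's barrier of 76.4 kcal/mol in electronic energy to 73.0 kcal/mol in free energy. By itself the entropy term is -0.5 kcal/mol: on one molecule's way to the saddle point, translation and nearly all rotation stay as they were. Four in five of 250 counted steps of the class show a correction from -3.3 kcal/mol to -1.3 kcal/mol, median -2.0 kcal/mol; this step's correction lies under that range. The rule to carry over: electronic barrier less 2.0 kcal/mol gives the barrier in free energy, within 1.3 kcal/mol for at least four in five counted steps. The rule's answer for this step is 74.4 kcal/mol, the calculated barrier 73.0 kcal/mol; they part by 1.4 kcal/mol: outside the margin.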